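`[H]/N=[CH:7]/[C:4](N)=[CH:6]/N`

The ring in which the bonds change has four atoms: H7, C7, C4 and C6. The reaction as drawn is `[H]/N=[CH:7]/[C:4](N)=[CH:6]/N>>N=[C:7]=[C:4](N)[CH2:6]N`.

On the left, `[H]/N=[CH:7]/[C:4](N)=[CH:6]/N` is a chain of three carbons with a nitrogen at each end and a third nitrogen on the middle carbon. C7 carries H7 and a double bond to its imine nitrogen. C4 carries an amino group and a double bond to C6. C6 carries an amino group and one hydrogen of its own.

On the right, `N=[C:7]=[C:4](N)[CH2:6]N` has the former H7 on C6, which now bears two hydrogens and its amino group. C7 carries no hydrogen and stands between two double bonds, one to its nitrogen and one to C4.

Setting the two sides against each other gives the list of changes. C6-H7 forms and C7-H7 breaks. C4-C7 rises to a double bond, and C4-C6 drops to a single bond. C7 and C6 are both bonded to C4 on each side of the reaction and to each other on neither, so H7 is the atom that links them in the ring. Each nitrogen stays on its carbon throughout.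

How high does the path climb between these two structures? What follows is electronic energy at B3LYP-D3(BJ)/def2-SVP in the gas phase wherever nothing else is named, with each barrier counted from the minimum at the reactant end of the path. Alongside the energy, the bonds to H7 are followed by length and bond order, and by bond order is meant the Wiberg bond order in the IAO basis. The atom to look at on the climb is H7, with its two carbons on either side of it: 22% into the stretch of the path in which the bonds change, the electronic energy at B3LYP-D3(BJ)/def2-SVP in the gas phase stands at 55.9 kcal/mol above the minimum at the reactant end of the path; C6-H7 is 1.79 Å long (bond order 0.11), C7-H7 is 1.20 Å long (0.77). The next thing to look at is the top of the path. The step has a 69.5 kcal/mol barrier in electronic energy above the minimum at the reactant end of the path at B3LYP-D3(BJ)/def2-SVP in the gas phase, and beside it stands a 73.0 kcal/mol barrier in electronic energy above the minimum at the reactant end of the path at ωB97M-V/def2-TZVP//B3LYP-D3(BJ)/def2-SVP in the gas phase.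

Where along the path does the transition state lie? The transition state comes at 51% of the stretch of the path in which the bonds change, and judged by how far the bond changes have come, the transition state is central.

How many stages does the path have? The path has a single stage.

Do the two bonds to H7 change together, or one after the other? On the forming side, C6-H7 reaches half of its change at 53% of the stretch of the path in which the bonds change. On the breaking side, C7-H7 reaches half of its change at 47% of that stretch.

The next place to look lies beyond the transition state. The same two carbons around H7 are what to watch there: 79% into the stretch of the path in which the bonds change, the electronic energy at B3LYP-D3(BJ)/def2-SVP in the gas phase stands at 56.2 kcal/mol above the minimum at the reactant end of the path; C6-H7 is 1.21 Å long (bond order 0.78), C7-H7 is 1.79 Å long (0.10). The point at 79% of that stretch is not the path's end: its energy stands 29.2 kcal/mol above the minimum at the product end of the path. For the step, the calculation has a reaction energy in electronic energy between the minima at the two ends of the path at B3LYP-D3(BJ)/def2-SVP in the gas phase that comes to 27.0 kcal/mol.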